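How high is the barrier for this step, and how long is the new bond at its transition state?

Begin with the groups around the reacting atoms in the drawing: `O=C1[C@@H]2N(C(=O)N1[C@@H]1[C@@H](c3ccccc3)C1)CCN(C2)C(=O)N(c1c(-c2ccccc2)cnc[c:1]1)C[CH:6]=[CH2:7]>>O=C(N1C[CH:6][CH2:7][c:1]2c1c(-c1ccccc1)cnc2)N1C[C@@H]2C(N(C(=O)N2CC1)[C@H]1C[C@@H]1c1ccccc1)=O`. On the left, C1 is the radical carbon of a pyridine ring. The ring carbon next to C1 carries the urea nitrogen, and the carbon beyond that one carries a phenyl group. The same nitrogen bears an allyl group, whose inner alkene carbon is C6 and whose terminal methylene carbon is C7. On the right, C7-C1 forms and closes a ring, and C7-C6 turns into a single bond, with the radical now on C6.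

As drawn, the step is a closure of a six-membered ring by an aryl radical onto an allyl group.

Now think it through from the structures. The forecaster reasoned that the aryl radical would be very reactive and that swapping a weak alkene pi bond for a strong bond to the ring would release much energy. It expected an early transition state with a long forming bond and a small electronic barrier. The forecaster thought the tether would make it harder to bring C7 into the radical's in-plane orbital, and it judged that this would cost some energy. Freezing the rotations of the allyl arm should add a further free-energy cost. The forecaster argued that the tether would make the forming bond slightly shorter than in an unconstrained addition.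

Let us set the calculated pictures side by side. The alkene bond shows C7-C6 of length 1.32 Å at the reactant end, then C7-C6 at 1.34 Å in the transition structure, then C7-C6 at 1.49 Å at the product end of the path. For the new bond, the computation yields C7-C1 of length 2.34 Å at the transition state and C7-C1 at 1.51 Å at the path's end. The blind guess of 2.32 Å for C7-C1 in the transition state was 0.02 Å too short.

Now for the energies. One note first: the scale is gas-phase free energy (298 K and 1 atm, low modes treated after Grimme), from the reactant-side minimum. Energies and coordinates were taken from a neural network potential, OrbMol v2.

The calculation finds a barrier of 5.1 kcal/mol. The blind forecast of 9.0 kcal/mol for the barrier was 3.9 kcal/mol too high. Over the whole step there is a -39.3 kcal/mol reaction energy from one end of the path to the other. One starting conformer lies behind the barrier. The potential was fitted to ωB97M-V/def2-TZVPD.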